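At the reactant end of the path two molecules lie side by side with every bond as drawn: `C[NH:5][CH2:10][OH:3]`, an aminomethanol carrying a methyl group on nitrogen, and `N=[C:7]=[NH:1]`, in which the carbon C7 holds two cumulated double bonds to nitrogen. The whole change is written `C[NH:5][CH2:10][OH:3].N=[C:7]=[NH:1]>>C[NH:5][CH:10]=[O:3].[H]/N=[CH:7]\[NH2:1]`. Carbon C10 bears the hydrogen H10 and the hydroxyl oxygen O3, and O3 bears H3. In the products, `C[NH:5][CH:10]=[O:3]` and `[H]/N=[CH:7]\[NH2:1]`, both hydrogens sit on the other molecule. Four bonds to hydrogen are therefore at issue. C10-H10 breaks and C7-H10 forms, which moves one hydrogen from carbon to carbon. O3-H3 breaks and N1-H3 forms, which moves the other hydrogen from oxygen to nitrogen. As drawn, C10-O3 rises to a double bond and N1-C7 drops to a single bond. The atoms C10, H10, C7, N1, H3 and O3 close a ring of six atoms at the transition state.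

Three matters are open. Where on the path does the transition state lie? How do the breaking and the forming bond of each transferred hydrogen stand against each other there? And how high is the barrier?

Two conventions are needed for what comes next. In this discussion, by bond order is meant the Wiberg bond order in the IAO basis, by charge the IAO charge. Likewise, energies are given in electronic energy at B3LYP-D3(BJ)/def2-SVP in the gas phase, unless something else is named, and a barrier is counted from the complex of the two partners.

The place to look at the start of the stretch is the pair of contacts across the gap between the molecules, H10 toward C7 and H3 toward N1, set beside the two bonds that still hold these hydrogens. The calculation gives that at 2% of the stretch of the path in which the bonds change the electronic energy at B3LYP-D3(BJ)/def2-SVP in the gas phase is 13.1 kcal/mol above the complex of the two partners, with C7-H10 at 1.92 Å (bond order 0.04), N1-H3 at 1.72 Å (0.11), C10-H10 at 1.13 Å (0.88), O3-H3 at 0.98 Å (0.76).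

The location of the saddle point is the next item. According to the calculation, the transition state comes at 50% of the stretch of the path in which the bonds change. A second measure is available as well: judged by how far the bond changes have come, the transition state is early. On the form of the path, the path runs in one stage.

Each hydrogen can then be examined within its own pair of bonds. For the hydrogen travelling between the carbons, C10-H10 and C7-H10 are about equally far along at the transition state. For the hydrogen travelling from oxygen to nitrogen, N1-H3 and O3-H3 are about equally far along at the transition state. What the calculation offers on the course of the individual bonds is a midpoint for each. For the carbon pair, C10-H10 reaches half of its change at 53% of the stretch of the path in which the bonds change, and C7-H10 reaches half of its change at 54% of that stretch. For the other pair, O3-H3 reaches half of its change at 62% of that stretch, and N1-H3 reaches half of its change at 62% of that stretch.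

The height of the saddle point is the remaining question. The calculation gives a barrier in electronic energy above the complex of the two partners at B3LYP-D3(BJ)/def2-SVP in the gas phase that comes to 28.2 kcal/mol. A single-point treatment on the same geometry gives a barrier in electronic energy above the complex of the two partners at ωB97M-V/def2-TZVP//B3LYP-D3(BJ)/def2-SVP in the gas phase that comes to 36.2 kcal/mol.

What remains to inspect is the product end, where the four hydrogen contacts can be read once more in the same order as at the start. The calculation gives that at 97% of the stretch of the path in which the bonds change the electronic energy at B3LYP-D3(BJ)/def2-SVP in the gas phase is -8.0 kcal/mol above the complex of the two partners, with C7-H10 at 1.06 Å (bond order 0.86), N1-H3 at 1.03 Å (0.80), C10-H10 at 1.72 Å (0.06), O3-H3 at 1.64 Å (0.10).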